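In `COC(=O)C[S:6][O:9][CH2:5][C:2]#[C:3]C(C)(C)C>>COC(=O)C[S@@:6](=[O:9])[C:3](C(C)(C)C)=[C:2]=[CH2:5]` we have to make C3-S6 and break C5-O9. Reading the drawn structures, C2-C5 rises to a double bond, O9-S6 rises to a double bond, and C3-C2 goes from a triple bond to a double bond. The step drawn here, read from left to right, is a [2,3]-sigmatropic rearrangement of a propargylic sulfenate to an allenyl sulfoxide. At the transition state the reacting atoms form a ring of five atoms: S6, O9, C5, C2 and C3.

What do we write on the board when a colleague asks how high this saddle point stands? Which kind of energy do we quote, and from which zero? What happens to the number when the level or the medium changes?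

Let us fix a convention: unless something else is named, an energy here is an electronic energy at ωB97M-V/def2-TZVP on geometries from B3LYP-D3(BJ)/def2-SVP in the gas phase, and a barrier is counted from the reactant at its lowest located minimum. We start with a barrier of 23.0 kcal/mol in electronic energy above the reactant at its lowest located minimum at ωB97M-V/def2-TZVP//B3LYP-D3(BJ)/def2-SVP in the gas phase.

Now we walk through the kinds of energy. With the zero-point term added, we arrive at a barrier of 21.5 kcal/mol in electronic energy with zero-point energy above the reactant at its lowest located minimum at ωB97M-V/def2-TZVP//B3LYP-D3(BJ)/def2-SVP in the gas phase. The next entry on the board is a barrier of 21.1 kcal/mol in enthalpy above the reactant at its lowest located minimum at ωB97M-V/def2-TZVP//B3LYP-D3(BJ)/def2-SVP in the gas phase.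

The quantity that enters the rate expression of transition state theory is the difference between the saddle point and the reactant minimum once the thermal terms are in. For that quantity we write a barrier of 22.8 kcal/mol in free energy (harmonic, 1 atm) above the reactant at its lowest located minimum at ωB97M-V/def2-TZVP//B3LYP-D3(BJ)/def2-SVP in the gas phase. Treating the low modes differently brings us to a barrier of 22.2 kcal/mol in free energy (low modes after Grimme, 1 atm) above the reactant at its lowest located minimum at ωB97M-V/def2-TZVP//B3LYP-D3(BJ)/def2-SVP in the gas phase. Changing the standard state, we have a barrier of 22.8 kcal/mol in free energy (harmonic, 1 M) above the reactant at its lowest located minimum at ωB97M-V/def2-TZVP//B3LYP-D3(BJ)/def2-SVP in the gas phase. With both changes in place, we write a barrier of 22.2 kcal/mol in free energy (low modes after Grimme, 1 M) above the reactant at its lowest located minimum at ωB97M-V/def2-TZVP//B3LYP-D3(BJ)/def2-SVP in the gas phase.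

Now we keep the structures and change the level. Keeping the structures of the saddle point and of the minima on both sides as B3LYP-D3(BJ)/def2-SVP gave them, the barrier in electronic energy above the reactant at its lowest located minimum in the gas phase is 21.6 kcal/mol at B3LYP-D3(BJ)/def2-SVP, 16.1 kcal/mol at B3LYP-D3(BJ)/def2-TZVP, 27.5 kcal/mol at M06-2X/6-311+G(d,p), 22.8 kcal/mol at PBE0-D3(BJ)/def2-SVP and 23.0 kcal/mol at ωB97M-V/def2-TZVP. Taking the level of the geometry as our reference, in electronic energy in the gas phase, the change from B3LYP-D3(BJ)/def2-SVP to B3LYP-D3(BJ)/def2-TZVP//B3LYP-D3(BJ)/def2-SVP lowers the barrier, counted from the reactant at its lowest located minimum, by 5.5 kcal/mol. Next, in electronic energy in the gas phase, the change from B3LYP-D3(BJ)/def2-SVP to M06-2X/6-311+G(d,p)//B3LYP-D3(BJ)/def2-SVP raises the barrier, counted from the reactant at its lowest located minimum, by 5.9 kcal/mol. For the remaining functional, in electronic energy in the gas phase, the change from B3LYP-D3(BJ)/def2-SVP to PBE0-D3(BJ)/def2-SVP//B3LYP-D3(BJ)/def2-SVP raises the barrier, counted from the reactant at its lowest located minimum, by 1.2 kcal/mol.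

Last come the continuum solvents. Going from the gas phase to a conductor-like polarizable continuum model of acetonitrile at B3LYP-D3(BJ)/def2-SVP, in electronic energy, moves the barrier, counted from the reactant at its lowest located minimum, by 0.4 kcal/mol, which counts as about the same, and going from the gas phase to the SMD (solvation model based on density) continuum model of acetonitrile at B3LYP-D3(BJ)/def2-SVP, in electronic energy, moves the barrier, counted from the reactant at its lowest located minimum, by 0.1 kcal/mol, which counts as about the same. For the second solvent, going from the gas phase to a conductor-like polarizable continuum model of toluene at B3LYP-D3(BJ)/def2-SVP, in electronic energy, moves the barrier, counted from the reactant at its lowest located minimum, by 0.2 kcal/mol, which counts as about the same, and going from the gas phase to the SMD (solvation model based on density) continuum model of toluene at B3LYP-D3(BJ)/def2-SVP, in electronic energy, moves the barrier, counted from the reactant at its lowest located minimum, by 0.3 kcal/mol, which counts as about the same.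

Where does the step lead? We note a reaction energy in electronic energy between the minima at the two ends of the path at B3LYP-D3(BJ)/def2-SVP in the gas phase that comes to 8.7 kcal/mol. We close on a reaction energy in electronic energy between the minima at the two ends of the path at ωB97M-V/def2-TZVP//B3LYP-D3(BJ)/def2-SVP in the gas phase that comes to 0.8 kcal/mol.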